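Two bonds are the whole job in `Clc1cccc(-c2cccc[c:6]2[N+:9]#[C-:7])c1>>Clc1cccc(-c2cccc[c:6]2[C:7]#[N:9])c1`: C6-C7 forms and C6-N9 breaks. The reactant is a biaryl, two six-membered rings joined by a single bond. One ring carries a chlorine, placed meta to that link, and its atoms keep the same neighbours in both drawings. The other ring carries the reacting group on C6, the ring carbon right next to the link. That group is an isocyano group: N9 sits on the ring, and C7 is the end atom, tied to N9 by a triple bond. As drawn, N9 bears a formal plus charge and C7 a formal minus charge. On the product side the same two atoms make up a cyano group, with C7 on the ring and N9 as the end atom, and the formal charges are gone. A triple bond joins the two atoms in both drawings.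

Read the way a bench chemist reads a scheme, this is a swap of ends. Nothing comes in and nothing leaves: one molecule goes to one molecule with the same atoms in it, and the arrow carries no reagent, no base and no metal. Only the point of attachment changes. C6 starts out bonded to a nitrogen and ends up bonded to a carbon, while the two-atom group stays in one piece. Every other bond reads the same in both drawings, the carbon-chlorine bond and the biaryl link included. What a chemist wants from this pair of drawings is the height of the pass between them.

Each number in a solvent rests on single points at the gas-phase geometries, in electronic energy at B3LYP-D3(BJ)/def2-SVP, and is set against the gas phase; the barrier is counted from the minimum at the reactant end of the path; up to 0.5 kcal/mol counts as about the same. For this swap of ends the calculation finds a barrier of 42.2 kcal/mol in the gas phase. In kcal/mol, acetonitrile moves the barrier up 0.5 in the conductor-like model and 0.0 in SMD, toluene up 0.3 and 0.0: none by more than 0.5, so all four count as about the same as in the gas phase. Charges are IAO charges. The labelled atoms are, as drawn, C6, the ring carbon that carries the group, and N9 and C7, the nitrogen and the carbon of that group; at them C6-C7 forms and C6-N9 breaks. The labelled atoms bear about as much charge, whatever its sign, at the transition state as at the reactant end of the path: within 0.10 e. In every 100 of the 8,461 steps computed alike whose labelled atoms bear about as much charge, signs aside, at the transition state, within 0.10 e, acetonitrile in the conductor-like model lowers the barrier in 54, raises it in 13 and leaves it about the same in 33: this step belongs to the 33 with about the same barrier; in SMD acetonitrile leaves this step's barrier about the same.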